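Put yourself where the forecaster stood: you have the structures and the list of bonds that change, and you have no number at all. Here is the reaction as drawn: `c1(c(O)c(c2c(c1O)CCC(C)(O2)C)[CH:4]=[O:8])C(C)=O.C1[N:3]([C@H](C([OH:5])=O)CC1)[C:6]1=[CH:7]COCC1>>c1(c(O)c(c2OC(C)(C)CCc2c1O)[C@H:4]([C@H:7]1COCC/[C:6]1=[N+:3]1\CCC[C@H]1C(=O)[O-:5])[OH:8])C(C)=O`. What happens here is an addition of a proline enamine to an aldehyde.

What can you read off? In the reactants, H5 sits on O5 of the acid group, O8 is the aldehyde oxygen on C4, and C7 is the ring carbon doubly bonded to C6, which bears N3. In the product, C4-C7 and O8-H5 are new bonds, H5-O5 is lost, N3 carries a positive formal charge and O5 a negative one. That makes two bonds that form and one that breaks. What can you not see? Any energy and any distance at the transition state.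

The forecaster reasoned that the nitrogen lone pair would push strongly into C7, so the enamine should be a good donor. It thought that delivery of H5 to O8 would avoid a bare alkoxide. The forecaster argued that in the gas phase only the close contact of iminium and carboxylate would stabilise the separated charges. The forecaster judged the aldehyde a poor electrophile because its ring substituents would donate electron density into the carbonyl. The forecaster concluded that the barrier would be higher than for a simple aromatic aldehyde.

For the proton, alkoxide character on O8 was thought to pull H5 strongly away from O5. In the gas phase H5 should have to move substantially to neutralise that charge. The forecaster pictured the proton close to shared at the transition state, with H5 slightly closer to O5.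

Now the calculation. The neural network potential OrbMol v2 yielded energies and structures. Barriers start from the complex of the two partners, in gas-phase free energy (Grimme's treatment of low modes, at 298 K and 1 atm).

How high is the step? The calculation assigns it a 20.1 kcal/mol barrier. The blind guess of 17.0 kcal/mol for the barrier turned out 3.1 kcal/mol too low. And the product side? The step comes with a reaction energy that comes to 8.7 kcal/mol from the first minimum to the last. The start is one located arrangement of the partners, in one conformer, which need not be the lowest.

Next, the carbon skeleton. The computed saddle point shows a C4-C7 length of 1.97 Å in the transition state, and the product has C4-C7 of length 1.59 Å in the path's last minimum. Wiberg bond orders were computed with GFN2-xTB. Around the enamine, the saddle point shows a C4-C7 bond order of 0.45 in the transition structure, a C6-C7 bond order of 1.31 and an N3-C6 bond order of 1.38. The carbonyl there has a C4-O8 bond order of 1.32. For the proton, you find an H5-O5 bond order of 0.66 and an O8-H5 bond order of 0.18.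

So where exactly is H5? The acid group of the reactants has H5-O5 of length 0.98 Å at the path's reactant end. The saddle point has an H5-O5 length of 1.04 Å at the saddle. The guess of 1.18 Å for H5-O5 proved 0.14 Å too long. Turn to the oxygen on C4: the product has O8-H5 at 1.00 Å at the product end. The saddle point has O8-H5 of length 1.45 Å at the transition state. The guess of 1.26 Å for O8-H5 lay 0.19 Å too short. The potential approximates ωB97M-V with def2-TZVPD. A correction fitted to DFT on related steps lowered the energy of the saddle point by three tenths of a kcal/mol. Not drawn is a hydrogen bond at all three points, from a hydroxyl hydrogen of the substrate to O8.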